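At the reactant end of the path the molecule is an open chain, `[CH2:1]=[C:3](/[CH:5]=[CH:7]/COC/[CH:2]=[CH:8]/F)C(=O)OC`, with no ring anywhere in it. C3 carries the methyl ester group and is double-bonded to the methylene end C1. A single bond joins C3 to C5, and C5 is double-bonded to C7, so the four carbons C1, C3, C5 and C7 form a conjugated diene. C7 and C2 each carry a methylene group, and an ether oxygen links the two methylene groups. C2 is double-bonded to C8, and C8 bears the fluorine atom. The step as drawn is `COC(=O)[C:3](=[CH2:1])/[CH:5]=[CH:7]/COC/[CH:2]=[CH:8]/F>>COC(=O)[C:3]1=[CH:5][C@@H:7]2COC[C@@H:2]2[C@@H:8](F)[CH2:1]1`. As drawn, from left to right, this step is an intramolecular Diels-Alder reaction.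

Comparing the two sides of the drawing, two bonds form: C1-C8 and C7-C2. C1-C3, C5-C7 and C8-C2 each drop to a single bond, and C3-C5 rises to a double bond. The product as drawn holds a six-membered ring fused to a five-membered ring, and the five-membered ring contains the ether oxygen. The ester group and the fluorine atom both stand on the six-membered ring.

The atoms to watch along the path are the pairs C1 with C8 and C7 with C2. For the energies, the level is B3LYP-D3(BJ)/def2-SVP in the gas phase and the energies are given in electronic energy, unless something else is named; a barrier is counted from the minimum at the reactant end of the path. For the bonds, bond orders are Wiberg bond orders in the IAO basis and charges are IAO charges. At 1% of the stretch of the path in which the bonds change the electronic energy at B3LYP-D3(BJ)/def2-SVP in the gas phase is 10.0 kcal/mol above the minimum at the reactant end of the path, with C1-C8 at 2.64 Å (bond order 0.06), C7-C2 at 2.66 Å (0.05). Where does the transition state lie? The transition state lies at 41% of the stretch of the path in which the bonds change. How high does it stand? The calculation gives a barrier in electronic energy above the minimum at the reactant end of the path at B3LYP-D3(BJ)/def2-SVP in the gas phase that comes to 19.4 kcal/mol. Beside it stands a barrier in electronic energy above the minimum at the reactant end of the path at ωB97M-V/def2-TZVP//B3LYP-D3(BJ)/def2-SVP in the gas phase that comes to 24.8 kcal/mol. What lengths and bond orders do C1-C8 and C7-C2 have at that point? At 41% of the stretch of the path in which the bonds change the electronic energy at B3LYP-D3(BJ)/def2-SVP in the gas phase is 19.4 kcal/mol above the minimum at the reactant end of the path, with C1-C8 at 2.18 Å (bond order 0.37), C7-C2 at 2.33 Å (0.29). Judged by how far the bond changes have come, the transition state is early. Along the path the bonds change in one stage.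

Past the saddle point, C1, C8, C7 and C2 are again the atoms to read. At 75% of the stretch of the path in which the bonds change the electronic energy at B3LYP-D3(BJ)/def2-SVP in the gas phase is 2.7 kcal/mol below the minimum at the reactant end of the path, with C1-C8 at 1.77 Å (bond order 0.86), C7-C2 at 2.02 Å (0.74). The point at 75% of that stretch is not the path's end: its energy stands 41.0 kcal/mol above the minimum at the product end of the path. The whole step has a -43.7 kcal/mol reaction energy in electronic energy between the minima at the two ends of the path at B3LYP-D3(BJ)/def2-SVP in the gas phase.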